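Which groups sit on the reacting atoms of `C[C:9]#[N+:5][CH-:7]/[C:3](C)=[N:4]/c1ccc(C#N)cc1>>C[c:9]1[n:5][cH:7][c:3](C)[n:4]1-c1ccc(C#N)cc1`? On the left side, C9 carries a methyl group, and N4 carries a phenyl ring with a cyano group para to the point of attachment. C3 carries a second methyl group, and C7 carries one hydrogen.

The step drawn here, read from left to right, is a ring closure of a C-imidoyl nitrile ylide to an imidazole.

What is the molecule on the left? It is an open chain with C9 at one end and N4 at the other, and N5, C7 and C3 stand between them in that sequence. The end carbon C9 belongs to a triple bond, C9-N5, and the end nitrogen N4 belongs to a double bond, C3-N4. Two formal charges are drawn in this chain: a plus on N5 and a minus on C7.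

What is the molecule on the right? It is the imidazole, a ring of five atoms, three of them carbon and two of them nitrogen. It is drawn with no formal charge on any atom.

Which bond is new on the product side? C9-N4 forms, and this one new bond joins the two ends of the chain, so the ring closes.

Which bonds are gone? No pair of bonded atoms comes apart in this step; what is lost is bond order within the chain. With the ring written in alternating single and double bonds, C9-N5, triple on the left, is drawn double on the right. C3-N4 drops to a single bond, and C7-C3 rises to a double bond.

Geometries, harmonic frequencies and energies are all computed at B3LYP-D3(BJ)/def2-SVP in the gas phase; a reaction energy here is the product side's energy less the reactant side's, taken between the reactant and the product, each at its lowest located minimum; throughout this class one molecule becomes another. For this step the calculation gives a reaction energy of -53.6 kcal/mol in electronic energy and of -50.8 kcal/mol with zero-point energy: its correction is +2.8 kcal/mol. The correction is a change in zero-point energy, the energy that every vibration keeps even at absolute zero: no molecule is gained or lost here, so the correction reflects stiffer or softer vibrations, not more or fewer of them. Over 14,077 computed steps of every class in which one molecule becomes another (up to 26 non-hydrogen atoms), the middle one of the corrections is 0.0 kcal/mol; four in five stay between -0.9 kcal/mol and +1.8 kcal/mol; for a step whose class is not counted, that gives: the electronic reaction energy as it stands, margin 1.8 kcal/mol. Within the class, over 43 counted steps, the correction has its median at +3.0 kcal/mol; +2.7 kcal/mol to +3.3 kcal/mol holds four of five; the step told here stands inside that range. For a further step of the class: add 3.0 kcal/mol to its electronic reaction energy to obtain the one with zero-point energy; margin 0.3 kcal/mol, as far as that range reaches from the median; a margin here is on the correction alone, not on the reaction energy's own accuracy. This step by the coarser rule: -53.6 kcal/mol unchanged, against -50.8 kcal/mol from the calculation, a gap of 2.8 kcal/mol, outside that rule's margin of 1.8 kcal/mol. The class's rule on this step: -53.6 kcal/mol plus 3.0 kcal/mol gives -50.6 kcal/mol, 0.2 kcal/mol from the computed -50.8 kcal/mol, inside the class's margin of 0.3 kcal/mol; of the two the class's rule lands nearer. With the geometries unchanged, a better level, ωB97M-V/def2-TZVP, gives this step an electronic reaction energy of -61.1 kcal/mol.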